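`C[C:8](C)=[S+:1][O-:5].C[C:9]#[C:6]c1ccccn1`

Two methyl groups sit on C8 of `C[C:8](C)=[S+:1][O-:5]`, where S1 carries O5. In `C[C:9]#[C:6]c1ccccn1` the C9-C6 triple bond has a methyl group on C9 and a pyridine ring on C6, whose nitrogen stands next to the ring carbon bonded to C6. The step is drawn as `C[C:8](C)=[S+:1][O-:5].C[C:9]#[C:6]c1ccccn1>>C[C:8]1(C)[S:1][O:5][C:6](c2ccccn2)=[C:9]1C`. The step drawn here, read from left to right, is a 1,3-dipolar cycloaddition of a sulfine (a thiocarbonyl oxide) to an alkyne. C8-C9 and O5-C6 form, and these two new bonds close a ring of five atoms: C8, S1, O5, C6 and C9. C9-C6 drops to a double bond and C8-S1 drops to a single bond. The drawn product keeps both methyl groups on C8, the methyl group on C9 and the pyridine ring on C6.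

How high should the climb be? The forecaster reasoned that the sulfine would be a comparatively weak dipole. It expected the sulfur-oxygen fragment to be a poor orbital partner. The forecaster thought that the two methyl groups on C8 would add to the barrier against the alkyne methyl group. The forecaster expected the polarity match between C8 and the pyridine-bearing alkyne to lower the barrier somewhat.

And how much energy should the whole step release? The forecaster reasoned that trading the weak carbon-sulfur pi bond and one alkyne pi bond for a carbon-carbon bond and a strong carbon-oxygen bond should release energy. It expected the sulfur-oxygen single bond kept in the ring to temper that release.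

Both questions now go to the calculation. In what follows, the level is ωB97M-V/def2-TZVP//B3LYP-D3(BJ)/def2-SVP in the gas phase and the energies are given in electronic energy, unless something else is named; a barrier is counted from the separated molecules. The calculation arrives at a barrier in electronic energy above the separated molecules at ωB97M-V/def2-TZVP//B3LYP-D3(BJ)/def2-SVP in the gas phase that comes to 25.2 kcal/mol. The blind forecast of 22.0 kcal/mol for the barrier in electronic energy above the separated molecules at ωB97M-V/def2-TZVP//B3LYP-D3(BJ)/def2-SVP in the gas phase was 3.2 kcal/mol too low. The complex of the two partners offers a second starting point, with a barrier in electronic energy above the complex of the two partners at ωB97M-V/def2-TZVP//B3LYP-D3(BJ)/def2-SVP in the gas phase that comes to 31.8 kcal/mol. Counted from the complex of the two partners the barrier in electronic energy at B3LYP-D3(BJ)/def2-SVP in the gas phase is 9.9 kcal/mol higher than counted from the separated molecules. The depth of the complex is no sharp number here: in a double-zeta basis close partners borrow each other's basis functions, and that lowers both the complex and the transition state by a few kcal/mol against the separated molecules.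

The level of theory is the next variable. On the geometries optimised at B3LYP-D3(BJ)/def2-SVP, the saddle point's and those of the minima on both sides, the barrier in electronic energy above the separated molecules in the gas phase comes to 14.8 kcal/mol at B3LYP-D3(BJ)/def2-SVP, 14.8 kcal/mol at B3LYP-D3(BJ)/6-31G(d), 15.0 kcal/mol at PBE0-D3(BJ)/def2-SVP, 20.2 kcal/mol at ωB97X-D/def2-SVP and 25.2 kcal/mol at ωB97M-V/def2-TZVP. Beginning with the basis set, going from B3LYP-D3(BJ)/def2-SVP to B3LYP-D3(BJ)/6-31G(d)//B3LYP-D3(BJ)/def2-SVP, in electronic energy in the gas phase, moves the barrier, counted from the separated molecules, by 0.1 kcal/mol, which counts as about the same. Among the other functionals, going from B3LYP-D3(BJ)/def2-SVP to PBE0-D3(BJ)/def2-SVP//B3LYP-D3(BJ)/def2-SVP, in electronic energy in the gas phase, moves the barrier, counted from the separated molecules, by 0.2 kcal/mol, which counts as about the same, and going from B3LYP-D3(BJ)/def2-SVP to ωB97X-D/def2-SVP//B3LYP-D3(BJ)/def2-SVP, in electronic energy in the gas phase, raises the barrier, counted from the separated molecules, by 5.4 kcal/mol.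

Solvent models come last. Going from the gas phase to a conductor-like polarizable continuum model of acetonitrile at B3LYP-D3(BJ)/def2-SVP, in electronic energy, raises the barrier, counted from the separated molecules, by 4.1 kcal/mol, and going from the gas phase to the SMD (solvation model based on density) continuum model of acetonitrile at B3LYP-D3(BJ)/def2-SVP, in electronic energy, raises the barrier, counted from the separated molecules, by 4.1 kcal/mol. Likewise, going from the gas phase to a conductor-like polarizable continuum model of toluene at B3LYP-D3(BJ)/def2-SVP, in electronic energy, raises the barrier, counted from the separated molecules, by 2.2 kcal/mol, and going from the gas phase to the SMD (solvation model based on density) continuum model of toluene at B3LYP-D3(BJ)/def2-SVP, in electronic energy, raises the barrier, counted from the separated molecules, by 3.0 kcal/mol.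

The step leads to `CC1=C(c2ccccn2)OSC1(C)C`. The step closes with a -47.2 kcal/mol reaction energy in electronic energy between the separate, relaxed molecules of the two sides at ωB97M-V/def2-TZVP//B3LYP-D3(BJ)/def2-SVP in the gas phase. The blind forecast of -38.0 kcal/mol for the reaction energy in electronic energy between the separate, relaxed molecules of the two sides at ωB97M-V/def2-TZVP//B3LYP-D3(BJ)/def2-SVP in the gas phase was 9.2 kcal/mol too high. The path shows a -40.6 kcal/mol reaction energy in electronic energy between the minima at the two ends of the path at ωB97M-V/def2-TZVP//B3LYP-D3(BJ)/def2-SVP in the gas phase. The path also shows a -48.6 kcal/mol reaction energy in electronic energy between the minima at the two ends of the path at B3LYP-D3(BJ)/def2-SVP in the gas phase.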